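The bonds to be made and broken, named by their atom labels, can be read from the drawn reaction: `[CH3:7][OH:6].C[C:2](C)=[N:8]c1cc(F)cc(F)c1>>[CH2:7]=[O:6].C[CH:2](C)[NH:8]c1cc(F)cc(F)c1`. As drawn, from left to right, this step is an uncatalysed transfer of two hydrogens from an alcohol to an imine. H7-C7 breaks and H7-C2 forms: H7 passes from the methanol carbon to the imine carbon. O6-H6 breaks and H6-N8 forms: H6 passes from the hydroxyl oxygen to the imine nitrogen. The alcohol is methanol, `[CH3:7][OH:6]`, in which C7 carries three hydrogens, H7 among them, and O6 carries H6. The imine, `C[C:2](C)=[N:8]c1cc(F)cc(F)c1`, has C2 joined to two methyl groups and doubly bonded to N8, and N8 carries a benzene ring with two fluorines, each meta to the ring carbon on N8. C7-O6 rises to a double bond, giving formaldehyde, `[CH2:7]=[O:6]`, in which C7 carries two hydrogens and O6 carries none. C2-N8 drops to a single bond, giving the amine `C[CH:2](C)[NH:8]c1cc(F)cc(F)c1`. There C2 has four single bonds, to two methyl carbons, N8 and the former H7, and N8 has three, to C2, the former H6 and a ring carbon. The geometries are those optimised in the gas phase, and a solvent model enters by single-point energies on them; as its zero a barrier has the separated molecules; all barriers rest on electronic energies from B3LYP-D3(BJ)/def2-SVP. This step has a barrier of 19.4 kcal/mol in the gas phase and one of 21.1 kcal/mol in a conductor-like polarizable continuum model of acetonitrile; that makes a shift of +1.7 kcal/mol. In the class as counted, 167 steps, the barrier shifts by a median of +1.3 kcal/mol, in eight of ten steps by +0.6 kcal/mol to +1.9 kcal/mol; this step is one of the counted; it lies within that span. When a further step of the class is taken up, the barrier in the gas phase plus 1.3 kcal/mol serves as the estimate of the one in the conductor-like model of acetonitrile, in most cases within 0.7 kcal/mol (so far does the span reach from its median); the margin is on the shift alone, not on how true the continuum model is; at 0.7 kcal/mol the margin is over half of the median's 1.3 kcal/mol: the rule says which way the barrier shifts rather than how far. Carried out on this step, the rule gives 19.4 kcal/mol plus 1.3 kcal/mol, that is 20.7 kcal/mol, beside 21.1 kcal/mol computed in the conductor-like model of acetonitrile, so that 0.4 kcal/mol lies between the two, inside the margin; the barrier in the gas phase, left as it is, lies 1.7 kcal/mol from the value computed in the conductor-like model of acetonitrile.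

How often such an estimate holds was counted on some computed cases of the class; for further cases it may hold less often.

This step's gas-phase barrier is better taken from ωB97M-V/def2-TZVP, which on the same geometries gives 31.3 kcal/mol.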